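In `[H]/N=[C:9]1/C[C:1]1(N=C)[OH:6].[CH2:4]=[CH2:5]>>[H]/N=[C:9](/C[C:1](N=C)=[O:6])[CH2:5][CH3:4]`, the bonds to be made are C4-H6 and C5-C9, and the bonds to be broken are O6-H6 and C1-C9. A class here gathers steps in which the same bonds change; in this step a carbon-carbon bond forms, a carbon-hydrogen bond forms, a carbon-carbon bond breaks, a hydrogen-oxygen bond breaks, a carbon-oxygen single bond becomes a double bond and a carbon-carbon double bond becomes a single bond; its fellow members are steps that start from two molecules, from a public data set, recomputed here. The sorting looks at the changing bonds and at which of them share an atom, at nothing beyond in the molecules; the members hold up to 10 non-hydrogen atoms.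

One reactant, `[H]/N=[C:9]1/C[C:1]1(N=C)[OH:6]`, is a three-membered carbon ring built from C1, C9 and a methylene carbon that links the two. C9 is an imine carbon within this ring: it carries a doubly bonded nitrogen, and that nitrogen bears a hydrogen. C1 carries the hydroxy group, made up of O6 and H6, and also a nitrogen that is doubly bonded to a methylene end. The other reactant, `[CH2:4]=[CH2:5]`, is ethene, with C4 and C5 as its two methylene carbons. O6-H6 breaks and C4-H6 forms, so the hydroxy hydrogen becomes a hydrogen of the ethene carbon C4. C1-C9 breaks, so the three-membered ring opens, and C5-C9 forms, so the other ethene carbon becomes bonded to the imine carbon. C1-O6 rises to a double bond and C5-C4 drops to a single bond. At the saddle point, H6, O6, C1, C9, C5 and C4 form a ring of six atoms. The product, `[H]/N=[C:9](/C[C:1](N=C)=[O:6])[CH2:5][CH3:4]`, is an open chain in which C9 bears a new ethyl group, attached through C5, and C1 is a carbonyl carbon with O6 as its oxygen.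

The two barriers told here count from the separated molecules; in this class two molecules meet at the saddle point; all at B3LYP-D3(BJ)/def2-SVP, geometries and harmonic frequencies too, as ideal gases at 298.15 K and 1 atm each. The Gibbs free energy of activation is the electronic barrier plus the changes in zero-point energy and thermal enthalpy, plus the entropy term, which is minus the temperature times the change in entropy. This step's barrier is 26.7 kcal/mol in electronic energy and 36.0 kcal/mol in free energy: a correction of +9.3 kcal/mol. Two molecules become one unit at the saddle point, so free motion turns into vibration: the entropy term alone comes to +11.7 kcal/mol. Counted over 67 of the class's steps, the correction has a median of +9.3 kcal/mol; the middle four fifths reach from +7.6 kcal/mol to +10.8 kcal/mol; the step told here lies inside that range. A margin of 1.7 kcal/mol around the electronic barrier plus 9.3 kcal/mol took in at least four in five of these steps: keep it for a further step. Here: 26.7 kcal/mol plus 9.3 kcal/mol makes 36.0 kcal/mol, against 36.0 kcal/mol computed: 0.0 kcal/mol apart, inside the margin. With the geometries unchanged, a better level, ωB97M-V/def2-TZVP, gives this step an electronic barrier of 39.8 kcal/mol.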